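`CCc1cc(C(C)=O)[c:5](O)[c:8]([C:2]([NH:6][c:4]2n[nH]n[n:3]2)=[O:7])c1`

The part that moves here is C2-N6, the bond between the amide carbonyl carbon and its nitrogen, in this molecule: `CCc1cc(C(C)=O)[c:5](O)[c:8]([C:2]([NH:6][c:4]2n[nH]n[n:3]2)=[O:7])c1`. The motion is a rotation about the carbon-nitrogen bond of an N-aryl amide. On the carbonyl side, C2 hangs from C8 of a benzene ring. C5, next to C8, carries a hydroxyl group; the ring atom on the other side of C5 carries an acetyl group, and the atom opposite C5 carries an ethyl group. OrbMol v2, a neural network potential, gave the structures and energies. On the nitrogen side, N6 carries H6 and C4, and C4 belongs to a tetrazole ring, with N3 bonded to it.

The drawing leaves several things open. Which atom keeps O7 company at each end of the motion? How far does the central bond stretch on the way over, and does N6 stay in one plane with its neighbours? Do the bonds on either side of C2-N6 stay still? What does the crossing cost?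

Take the ends of the motion first. The side of O7 is held by C4 in the starting form and by H6 in the final form. The torsion angle O7-C2-N6-H6 is about 165° in the starting form, 67° at the top of the barrier and about 10° in the final form. The torsion O7-C2-N6-C4 moves from about 0° through -60° at the top of the barrier to about -145°. At the top of the barrier C4 and H6 straddle the carbonyl plane and lean toward O7.

Now the central bond and the atoms around it. At the top of the barrier C2-N6 comes to 1.45 Å; it is 1.37 Å in the starting form and 1.38 Å in the final form. At the top of the barrier the sum of the three bond angles at N6 comes to about 340°; it is 358° in the starting form and 356° in the final form. C2-O7 reads 1.22 Å at the top of the barrier, against 1.22 Å in the starting form and 1.23 Å in the final form.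

Then the neighbouring bonds. C8-C2 turns as well on the way, and N6-C4 turns as well on the way. At the top of the barrier the departure from flat about C8-C2 comes to about 0°; it is about 15° in the starting form and about 25° in the final form. The tilt about N6-C4, counted from flat, moves from about 25° through about 35° at the top of the barrier to about 15°.

Last comes the bill. All is gas phase and electronic energy, with the first minimum as the zero, save where noted. The crossing takes a climb of 10.0 kcal/mol in electronic energy to the saddle point, or 10.1 kcal/mol as a free energy barrier after Grimme. Only one starting conformer was followed. The end lies 1.9 kcal/mol above the start in electronic energy. From there the molecule faces a return barrier of 8.1 kcal/mol in electronic energy. Only one of the two ways over the top was computed. Counted in free energy, end minus start is 1.8 kcal/mol. The potential stands in for ωB97M-V/def2-TZVPD.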